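Notes to self on the pyranone and alkyne series. Start with the partner that stays the same in all four members, `O=c1o[cH:5][c:9](C(F)(F)F)[cH:7][cH:8]1`. Its six-membered ring holds the ring oxygen, the lactone carbonyl carbon and four further carbons. C5 sits next to the ring oxygen and carries a hydrogen. C8 sits next to the carbonyl carbon and also carries a hydrogen. The trifluoromethyl group is on C9, which is bonded to C5 on one side and to C7 on the other. So one reacting carbon has the ring oxygen beside it, the other has the carbonyl carbon beside it, and the trifluoromethyl group stands on the neighbour of C5.

The other partner is a terminal alkyne, drawn here for the 4-nitrophenyl member: `O=[N+]([O-])c1ccc([C:1]#[CH:3])cc1`. C3 is the end carbon with its hydrogen, and C1 carries the group. That group is the one thing that varies.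

The whole step as drawn for that member: `O=c1o[cH:5][c:9](C(F)(F)F)[cH:7][cH:8]1.O=[N+]([O-])c1ccc([C:1]#[CH:3])cc1>>O=C1O[C@H:5]2[C:9](C(F)(F)F)=[CH:7][C@@H:8]1[CH:3]=[C:1]2c1ccc([N+](=O)[O-])cc1`. Two bonds form, C8-C3 and C5-C1. In the product C7-C9 is a double bond, C8-C7 and C9-C5 are single bonds, and C3-C1 is a double bond. The lactone link spans C5 and C8, so the product `O=C1O[C@@H]2C(c3ccc([N+](=O)[O-])cc3)=C[C@H]1C=C2C(F)(F)F` is a bridged bicyclic lactone.

Now the four alkynes. Besides the 4-nitrophenyl one above there are the 2-furyl member with `[CH:3]#[C:1]c1ccco1`, the oxazol-2-yl member with `[CH:3]#[C:1]c1ncco1` and the 2-pyridyl member with `[CH:3]#[C:1]c1ccccn1`. In every case the varied ring is bonded straight to C1, one of the two alkyne carbons that take a new bond. Sorted by ring size, 2-furyl and oxazol-2-yl are five-membered, while 4-nitrophenyl and 2-pyridyl are six-membered. Sorted by what stands beside the attachment carbon, 2-furyl has a ring oxygen there and 2-pyridyl a ring nitrogen. Oxazol-2-yl has both, one on each side. The 4-nitrophenyl ring has only carbons there, and its nitro group sits across the ring from the alkyne.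

Next, the forecast made from the drawings alone. The forecaster reasoned that the pyranone would be strongly electron-poor, with its conjugated carbonyl and its trifluoromethyl group. The forecaster argued that it would pair best with an alkyne able to push electron density toward it. The forecaster expected that partial positive character would build on C1, and that the group there would decide the ordering. The forecaster reasoned that the 2-furyl group would feed density into C1 through its ring oxygen, and that it would give the lowest barrier. The forecaster judged that the 2-pyridyl group would be mildly withdrawing yet still able to delocalize charge, and that it would come next. The forecaster reasoned that the oxazol-2-yl group would be poorer in electrons than pyridyl, with C1 attached to a carbon flanked by nitrogen and oxygen, and that its barrier would sit higher. The forecaster expected that the 4-nitrophenyl group would pull density away from C1 most strongly, and that it would have the highest barrier.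

Now the calculation. Energies are given in electronic energy at ωB97M-V/def2-TZVP//B3LYP-D3(BJ)/def2-SVP in the gas phase, unless something else is named, and a barrier is counted from the separated molecules. How high are the barriers, then? The blind forecast that the barriers would rise in the order the 2-furyl member, the 2-pyridyl member, the oxazol-2-yl member and the 4-nitrophenyl member does not hold: in rising order of the barrier in electronic energy above the separated molecules at ωB97M-V/def2-TZVP//B3LYP-D3(BJ)/def2-SVP in the gas phase: the oxazol-2-yl member, 18.9 kcal/mol, and the 2-pyridyl member, 19.6 kcal/mol, about the same; the 2-furyl member, 20.9 kcal/mol; the 4-nitrophenyl member, 22.6 kcal/mol. Across the four members the calculation finds a range of 3.7 kcal/mol between the lowest and the highest value of the barrier in electronic energy above the separated molecules at ωB97M-V/def2-TZVP//B3LYP-D3(BJ)/def2-SVP in the gas phase in the series.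

Which other quantity changes along with the barrier from member to member? One at a time, starting with the reaction energy. In rising order of the reaction energy in electronic energy between the separate, relaxed molecules of the two sides at ωB97M-V/def2-TZVP//B3LYP-D3(BJ)/def2-SVP in the gas phase: the oxazol-2-yl member, -46.2 kcal/mol; the 2-pyridyl member, -44.3 kcal/mol; the 2-furyl member, -42.4 kcal/mol; the 4-nitrophenyl member, -40.0 kcal/mol. Does the reaction energy go along with the barrier here? Among the four members, in every pair that differs in both, the lower barrier in electronic energy above the separated molecules at ωB97M-V/def2-TZVP//B3LYP-D3(BJ)/def2-SVP in the gas phase goes with the lower reaction energy between the separate, relaxed molecules of the two sides.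

Now the distances at the transition state. The bond orders are of Wiberg's kind, in the IAO basis and the charges are IAO charges, at B3LYP-D3(BJ)/def2-SVP. Take the new bond at C3. In rising order of the length of C8-C3 at the transition state: the 4-nitrophenyl member, 2.09 Å; the 2-furyl member, 2.22 Å; the oxazol-2-yl member, 2.26 Å, and the 2-pyridyl member, 2.27 Å, about the same. Does the C8-C3 distance go along with the barrier here? Among the four members, in every pair that differs in both, the lower barrier in electronic energy above the separated molecules at ωB97M-V/def2-TZVP//B3LYP-D3(BJ)/def2-SVP in the gas phase goes with the longer C8-C3 distance at the transition state.

On to the new bond at C1, read beside the one at C3, member by member. C8-C3 at the transition state of the 4-nitrophenyl member, 2.09 Å, is shorter than C5-C1, 2.31 Å. C8-C3 at the transition state of the 2-furyl member, 2.22 Å, and C5-C1, 2.24 Å, are about the same, and C8-C3 and C5-C1 are about equally far along at the transition state of the 2-furyl member. C5-C1 at the transition state of the oxazol-2-yl member, 2.21 Å, is shorter than C8-C3, 2.26 Å, and at the transition state of the oxazol-2-yl member, C5-C1 and C8-C3 are about equally far along. C5-C1 at the transition state of the 2-pyridyl member, 2.18 Å, is shorter than C8-C3, 2.27 Å. Does the C5-C1 distance go along with the barrier here? Among the four members, in every pair that differs in both, the lower barrier in electronic energy above the separated molecules at ωB97M-V/def2-TZVP//B3LYP-D3(BJ)/def2-SVP in the gas phase goes with the shorter C5-C1 distance at the transition state; in one further pair the barrier differs though that distance does not.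

One note remains, on the place of the saddle point along the path. The transition state is early in all four members.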